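How high is the barrier for this step, and how far does that number differ from one level of theory to another?

Let us start with the drawing, before any energy: `C[N+:6](C)([CH2:3][C:2](C1CCC1)=[CH2:8])[O-:7]>>C[N:6](C)[O:7][CH2:8][C:2](C1CCC1)=[CH2:3]`. On the left, N6 carries a formal positive charge and holds two methyl groups, O7 with its formal negative charge, and the methylene carbon C3. C3 is joined to C2, and C2 carries a cyclobutyl group and a double bond to the methylene end C8. On the right, O7 sits on C8 and the nitrogen has lost its charge.

As drawn, from left to right, this step is a [2,3]-Meisenheimer rearrangement of an allylic amine oxide.

Reading across the arrow, C8-O7 forms and C3-N6 breaks. C2-C3 rises to a double bond, and C8-C2 drops to a single bond.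

The saddle point and the minima on both sides were optimised at B3LYP-D3(BJ)/def2-SVP, and each other level is a single point on those geometries. That leaves two open questions. How high is the barrier at each level? And how far does each single point lie from the geometry's own level?

Unless something else is named, an energy here is an electronic energy at B3LYP-D3(BJ)/def2-SVP in the gas phase and a barrier is counted from the reactant at its lowest located minimum. The optimised structures give a 14.7 kcal/mol barrier above the reactant at its lowest located minimum, in electronic energy at B3LYP-D3(BJ)/def2-SVP in the gas phase. The single point in the same basis set brings a 17.6 kcal/mol barrier above the reactant at its lowest located minimum, in electronic energy at PBE0-D3(BJ)/def2-SVP//B3LYP-D3(BJ)/def2-SVP in the gas phase. Next, the single point in the related triple-zeta basis set gives a 23.5 kcal/mol barrier above the reactant at its lowest located minimum, in electronic energy at ωB97X-D/def2-TZVP//B3LYP-D3(BJ)/def2-SVP in the gas phase. The remaining single point comes to a 25.0 kcal/mol barrier above the reactant at its lowest located minimum, in electronic energy at M06-2X/6-31G(d)//B3LYP-D3(BJ)/def2-SVP in the gas phase.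

Now the reaction energies, in the same order. The optimised structures give a reaction energy that comes to -14.2 kcal/mol between the reactant and the product, each at its lowest located minimum, in electronic energy at B3LYP-D3(BJ)/def2-SVP in the gas phase. The first single point brings a reaction energy that comes to -13.6 kcal/mol between the reactant and the product, each at its lowest located minimum, in electronic energy at PBE0-D3(BJ)/def2-SVP//B3LYP-D3(BJ)/def2-SVP in the gas phase. The second shows a reaction energy that comes to -10.6 kcal/mol between the reactant and the product, each at its lowest located minimum, in electronic energy at ωB97X-D/def2-TZVP//B3LYP-D3(BJ)/def2-SVP in the gas phase. The third has a reaction energy that comes to -13.7 kcal/mol between the reactant and the product, each at its lowest located minimum, in electronic energy at M06-2X/6-31G(d)//B3LYP-D3(BJ)/def2-SVP in the gas phase.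

That brings us to your second question, the shifts in the barrier, again level by level. For the same basis set, with B3LYP-D3(BJ)/def2-SVP as the reference, PBE0-D3(BJ)/def2-SVP//B3LYP-D3(BJ)/def2-SVP gives a barrier, counted from the reactant at its lowest located minimum, that is 2.9 kcal/mol higher, in electronic energy in the gas phase. For the second single point, with B3LYP-D3(BJ)/def2-SVP as the reference, ωB97X-D/def2-TZVP//B3LYP-D3(BJ)/def2-SVP gives a barrier, counted from the reactant at its lowest located minimum, that is 8.8 kcal/mol higher, in electronic energy in the gas phase. And for the third, with B3LYP-D3(BJ)/def2-SVP as the reference, M06-2X/6-31G(d)//B3LYP-D3(BJ)/def2-SVP gives a barrier, counted from the reactant at its lowest located minimum, that is 10.3 kcal/mol higher, in electronic energy in the gas phase.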